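`CC(C)[C:6](=[CH2:2])[CH2:1][N+:4](C)(C)[O-:9]`

Start at the nitrogen. N4 carries two methyl groups, a formal positive charge and the oxygen O9, which has a formal negative charge. Its fourth bond runs to the methylene carbon C1. C1 is joined to C6, and C6 carries an isopropyl group and a double bond to the terminal methylene carbon C2. That puts C2 two bonds away from C1, at the far end of the alkene. The step as drawn:

`CC(C)[C:6](=[CH2:2])[CH2:1][N+:4](C)(C)[O-:9]>>CC(C)[C:6]([CH2:2][O:9][N:4](C)C)=[CH2:1]`

As drawn, from left to right, this step is a [2,3]-Meisenheimer rearrangement of an allylic amine oxide.

Hold the two sides against each other. The product has neither formal charge. O9 stays on N4, which keeps its two methyl groups, and O9 now has C2 as its second partner. C2-O9 forms and C1-N4 breaks. C6-C1 rises to a double bond and C2-C6 drops to a single bond. The isopropyl group stays on C6 on both sides.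

For anyone planning around this step, the open matter is the height of its barrier, and a barrier always belongs to a level. The saddle point and the minima on both sides were optimised at B3LYP-D3(BJ)/def2-SVP. The results at B3LYP/def2-SVP, M06-2X/def2-TZVP and ωB97M-V/def2-TZVP are single points on those geometries. What does each change of level do to the barrier of this step? And how high is the barrier at each level?

For the energies that come next, unless something else is named, barriers are counted from the reactant at its lowest located minimum and given in electronic energy, in the gas phase, at B3LYP-D3(BJ)/def2-SVP.

The dispersion term comes up for a start. As computed, at B3LYP-D3(BJ)/def2-SVP, in electronic energy, the D3(BJ) dispersion term moves the barrier, counted from the reactant at its lowest located minimum, by 0.1 kcal/mol: the two values count as about the same.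

Now for the other two levels, one functional after the other. In the calculation, from B3LYP-D3(BJ)/def2-SVP to M06-2X/def2-TZVP//B3LYP-D3(BJ)/def2-SVP the barrier, counted from the reactant at its lowest located minimum, rises by 12.4 kcal/mol; both barriers are in electronic energy in the gas phase. For the remaining level, from B3LYP-D3(BJ)/def2-SVP to ωB97M-V/def2-TZVP//B3LYP-D3(BJ)/def2-SVP the barrier, counted from the reactant at its lowest located minimum, rises by 10.7 kcal/mol; both barriers are in electronic energy in the gas phase.

That leaves the barriers themselves, taken in the same order. Computed for this one saddle point, on the geometries optimised at B3LYP-D3(BJ)/def2-SVP, the saddle point's and those of the minima on both sides, the barrier in electronic energy above the reactant at its lowest located minimum in the gas phase comes to 14.3 kcal/mol at B3LYP-D3(BJ)/def2-SVP, 14.4 kcal/mol at B3LYP/def2-SVP, 26.7 kcal/mol at M06-2X/def2-TZVP and 25.0 kcal/mol at ωB97M-V/def2-TZVP.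

Now the other end of the path, the product set against the reactant, with the levels again in the same order.

The geometry's own level gives a -14.7 kcal/mol reaction energy between the reactant and the product, each at its lowest located minimum, in electronic energy at B3LYP-D3(BJ)/def2-SVP in the gas phase. Next stands a -17.3 kcal/mol reaction energy between the reactant and the product, each at its lowest located minimum, in electronic energy at B3LYP/def2-SVP//B3LYP-D3(BJ)/def2-SVP in the gas phase. Then comes a -11.0 kcal/mol reaction energy between the reactant and the product, each at its lowest located minimum, in electronic energy at M06-2X/def2-TZVP//B3LYP-D3(BJ)/def2-SVP in the gas phase. The series closes with a -11.7 kcal/mol reaction energy between the reactant and the product, each at its lowest located minimum, in electronic energy at ωB97M-V/def2-TZVP//B3LYP-D3(BJ)/def2-SVP in the gas phase.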